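`C/[N:1]=[N:4]/[O:5][CH3:7]`

What barrier does this step have in each of two kinds of calculation, and what should I allow for on a next step of its kind?

Good question, and the structures come first: on N1 sits an unlabelled methyl group, and on O5 sits the methyl group whose carbon is C7, in `C/[N:1]=[N:4]/[O:5][CH3:7]>>C/[N:1]=[N+:4](/[O-:5])[CH3:7]`. The steps of one class all share one pattern of changing bonds between the same elements; in this step a carbon-nitrogen bond forms and a carbon-oxygen bond breaks; the members are steps that start from one molecule, taken from two public data sets and computed anew. The sorting looks at the changing bonds and at which of them share an atom, at nothing beyond in the molecule; the members hold up to 10 non-hydrogen atoms.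

The reactant, `C/[N:1]=[N:4]/[O:5][CH3:7]`, is an open chain of five non-hydrogen atoms. N1 and N4 share a double bond, N4 carries O5 through a single bond, and O5 carries C7, a methyl carbon with three hydrogens. N4 holds no carbon here, and the reactant bears no formal charge. In this step C7-N4 forms and C7-O5 breaks, which hands the methyl group from O5 to its neighbour N4. At the saddle point C7, O5 and N4 form a three-membered ring, and N1 lies outside it. The product, `C/[N:1]=[N+:4](\[CH3:7])[O-:5]`, is new in the bond C7-N4: N4 now bears C7, N1 and O5 with a formal positive charge, and O5, with N4 as its only neighbour, bears a formal negative charge.

Electronic energies in the gas phase, barriers from the minimum at the reactant end of the path; both levels on geometries from B3LYP-D3(BJ)/def2-SVP. This step's barrier is 77.5 kcal/mol at M06-2X/def2-TZVP and 74.6 kcal/mol at ωB97M-V/def2-TZVP: it moves by -2.9 kcal/mol. Its class, 120 steps computed alike, has a median of -2.3 kcal/mol for that change, with eight of ten from -3.1 kcal/mol to -0.2 kcal/mol: this step lies inside that span. The barrier at ωB97M-V/def2-TZVP of a next step computed alike is estimated by its barrier at M06-2X/def2-TZVP with the class's median added, give or take 2.1 kcal/mol: eight of ten or more of the counted steps lay inside. Taken as it is, this step's barrier at M06-2X/def2-TZVP misses the one at ωB97M-V/def2-TZVP by 2.9 kcal/mol; with the median added the sum reads 75.2 kcal/mol and misses by 0.6 kcal/mol: within the allowance. This step is itself among the 120 steps counted.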